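`COC(=O)[N-:6]/[N+:1](C)=[N:5]/C.C[Se][CH:4]=[CH2:9]`

The bonds change in a ring of five reacting atoms at the saddle point, N6, N1, N5, C9 and C4, and this is the reaction as drawn: `COC(=O)[N-:6]/[N+:1](C)=[N:5]/C.C[Se][CH:4]=[CH2:9]>>COC(=O)[N:6]1[N:1](C)[N:5](C)[CH2:9][C@H:4]1[Se]C`

The step drawn here, read from left to right, is a 1,3-dipolar cycloaddition of an azimine to an alkene.

What can the structures alone tell us? The chain N6, N1, N5 has the ester group on N6 and a methyl group on each of N1 and N5. The alkene has the methylseleno group on C4, and C9 is its methylene end. Two bonds form, N5-C9 and N6-C4. The transition state is endo.

Before trusting any barrier, a sceptic asks where the geometries came from. The saddle point and the minima on both sides were optimised at B3LYP-D3(BJ)/def2-SVP, and every other level here is a single point on those geometries. How far, then, does the barrier differ from level to level, and what is its value at each? And what of the reaction energy?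

Unless something else is named, an energy here is an electronic energy at B3LYP-D3(BJ)/def2-SVP in the gas phase, and a barrier is counted from the separated molecules.

Take the shifts before the values. Set against B3LYP-D3(BJ)/def2-SVP, B3LYP/6-31G(d)//B3LYP-D3(BJ)/def2-SVP raises the barrier, counted from the separated molecules, by 9.7 kcal/mol, both in electronic energy in the gas phase. Next in line, set against B3LYP-D3(BJ)/def2-SVP, B3LYP-D3(BJ)/6-31G(d)//B3LYP-D3(BJ)/def2-SVP moves the barrier, counted from the separated molecules, by 0.8 kcal/mol, which counts as about the same, both in electronic energy in the gas phase. For the third level, set against B3LYP-D3(BJ)/def2-SVP, M06-2X/6-31G(d)//B3LYP-D3(BJ)/def2-SVP raises the barrier, counted from the separated molecules, by 1.2 kcal/mol, both in electronic energy in the gas phase. One level remains: set against B3LYP-D3(BJ)/def2-SVP, ωB97M-V/def2-TZVP//B3LYP-D3(BJ)/def2-SVP raises the barrier, counted from the separated molecules, by 6.8 kcal/mol, both in electronic energy in the gas phase.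

A shift is only a difference, so what are the barriers themselves? The reference value is a 2.4 kcal/mol barrier in electronic energy above the separated molecules at B3LYP-D3(BJ)/def2-SVP in the gas phase. Next stands a 12.0 kcal/mol barrier in electronic energy above the separated molecules at B3LYP/6-31G(d)//B3LYP-D3(BJ)/def2-SVP in the gas phase. Two starting points come up for the level after that: the calculation has a 1.6 kcal/mol barrier in electronic energy above the separated molecules at B3LYP-D3(BJ)/6-31G(d)//B3LYP-D3(BJ)/def2-SVP in the gas phase, and beside it a 13.0 kcal/mol barrier in electronic energy above the complex of the two partners at B3LYP-D3(BJ)/6-31G(d)//B3LYP-D3(BJ)/def2-SVP in the gas phase. One caution: in a basis of this size each partner borrows the other's basis functions once the two are close, which lowers the complex and the transition state by a few kcal/mol against the separated molecules (basis-set superposition). What do the remaining two levels give? The calculation arrives at a 3.5 kcal/mol barrier in electronic energy above the separated molecules at M06-2X/6-31G(d)//B3LYP-D3(BJ)/def2-SVP in the gas phase. The last value is a 9.2 kcal/mol barrier in electronic energy above the separated molecules at ωB97M-V/def2-TZVP//B3LYP-D3(BJ)/def2-SVP in the gas phase.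

One question is left: how much energy lies between the two ends of the step? The reference value is a reaction energy in electronic energy between the separate, relaxed molecules of the two sides at B3LYP-D3(BJ)/def2-SVP in the gas phase that comes to -46.2 kcal/mol. Next stands a reaction energy in electronic energy between the separate, relaxed molecules of the two sides at B3LYP/6-31G(d)//B3LYP-D3(BJ)/def2-SVP in the gas phase that comes to -36.3 kcal/mol. After it comes a reaction energy in electronic energy between the separate, relaxed molecules of the two sides at B3LYP-D3(BJ)/6-31G(d)//B3LYP-D3(BJ)/def2-SVP in the gas phase that comes to -46.0 kcal/mol. The third single point brings a reaction energy in electronic energy between the separate, relaxed molecules of the two sides at M06-2X/6-31G(d)//B3LYP-D3(BJ)/def2-SVP in the gas phase that comes to -54.0 kcal/mol. The last value is a reaction energy in electronic energy between the separate, relaxed molecules of the two sides at ωB97M-V/def2-TZVP//B3LYP-D3(BJ)/def2-SVP in the gas phase that comes to -47.2 kcal/mol.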